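How do I read this reaction, `CCC(=O)/[CH:3]=[CH:6]/[CH2:2][N+:1](C)(C)[O-:9]>>CCC(=O)[C@H:3]([CH:6]=[CH2:2])[O:9][N:1](C)C`, and what does it take to get from the left side to the right?

C3-O9 has to be made and C2-N1 has to be broken. As drawn, from left to right, this step is a [2,3]-Meisenheimer rearrangement of an allylic amine oxide.

The molecule on the left is an open chain with a ketone at one end and the amine oxide at the other. Start at the ketone: the carbonyl carbon bears an ethyl group on one side and C3 on the other. C3 carries one hydrogen and is joined by a double bond to C6, which also carries one hydrogen. The carbonyl carbon and C2 stand trans across that double bond as drawn. C2 is a methylene group, bonded to C6 and to N1. Besides C2 and O9, N1 bears two methyl groups, and it has the formal positive charge. O9 is bonded to N1 alone and has the formal negative charge. Read along the chain, the five reacting atoms run O9, N1, C2, C6, C3, and the two ends of that run, O9 and C3, are the atoms that become bonded.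

In the same step, C3-C6 drops to a single bond and C6-C2 rises to a double bond. What is new in the product is the oxygen on C3 and the double bond at the chain's end. C3 now bears its hydrogen, the carbonyl carbon, C6 and O9, and it is drawn as a stereocentre of one configuration. C2 is now a methylene end, doubly bonded to C6. N1 keeps its two methyl groups and stays bonded to O9, and both atoms are drawn neutral in the product.

Both barriers count from the reactant at its lowest located minimum, at B3LYP-D3(BJ)/def2-SVP, with geometries and harmonic frequencies of that level, as an ideal gas at 298.15 K and 1 atm; in this class one molecule passes through the saddle point. A Gibbs free energy of activation adds to the electronic barrier the changes in zero-point energy, thermal enthalpy and, times minus the temperature, entropy. A correction of -0.9 kcal/mol leads from 7.9 kcal/mol in electronic energy to 7.0 kcal/mol in free energy. Four in five of 33 counted reactions of the class show a correction from -1.8 kcal/mol to -0.3 kcal/mol, median -0.9 kcal/mol; here it lies inside that range. Taking 0.9 kcal/mol off the electronic barrier of each of these reactions gave the one in free energy to within 0.9 kcal/mol in at least four cases in five: the margin to keep. For this reaction the median correction gives 7.0 kcal/mol, the computed barrier 7.0 kcal/mol: a gap of 0.0 kcal/mol, inside the margin. This step's electronic barrier is better taken from ωB97M-V/def2-TZVP, which on the same geometries gives 19.6 kcal/mol.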